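Here on the board is what the forecaster saw: `CC(=O)[N:4]=[S@:9](c1ccccc1)[CH2:8][C:3](C#N)=[CH2:7]>>CC(=O)[N:4]([CH2:7][C:3](C#N)=[CH2:8])[S:9]c1ccccc1`. The forecaster thought of N4 as the attacking atom, with C7 as its target.

The step drawn here, read from left to right, is a [2,3] rearrangement of an allyl sulfilimine to an N-allyl sulfenamide.

Let us read the drawing slowly. S9 carries the phenyl ring, is double-bonded to N4 and holds C8. N4 carries the acetyl group. C8 is a methylene joined to C3, and C3 bears the cyano group and a double bond to the methylene end C7. On the right of the arrow, N4 holds C7, the acetyl group and S9, and S9 has kept its phenyl ring. So C7-N4 forms and C8-S9 breaks. C3-C8 rises to a double bond, and C7-C3 and N4-S9 each drop to a single bond.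

We go back to the forecaster for the barrier. It reasoned that the acetyl group would draw the nitrogen lone pair into the carbonyl. The forecaster expected a weaker nucleophile at N4 than in an unsubstituted sulfilimine, and that should raise the barrier. The forecaster argued that the cyano group on C3 would pull electron density from the alkene and would disfavor a purely electrophilic attack on C7. It reasoned that the same group should also stabilize negative character on the migrating fragment, and that the two effects should roughly cancel. The forecaster thought that the phenyl group would stabilize a weakly positive sulfur at the transition state. The forecaster judged the height of the barrier from these effects.

Then the shape of the saddle point. The forecaster reasoned that the neutral product should be markedly more stable than the reactant, and that this should push the transition state toward the reactant side. It argued that bond making and bond breaking would be tightly coupled, and it expected a central transition state. It expected C7-N4 to stand stretched at that point. It expected the breaking C8-S9 to stand at a greater distance, since that bond should be longer by nature.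

Now we leave the forecast and turn to the calculation. Does the path stop anywhere on the way across? The path has a single stage, and the saddle point has a single imaginary frequency of 249i cm-1.

We take the new bond to nitrogen next. The optimised structure at the saddle point has C7-N4 at 2.27 Å at the transition state. The forecast of 2.15 Å for C7-N4 came out 0.12 Å too short, which counts as a hit. The path ends with C7-N4 at 1.46 Å at the product end of the path.

Now the bond to sulfur. The breaking bond begins as C8-S9 at 1.91 Å at the reactant end of the path. The saddle point then has C8-S9 at 2.32 Å at the transition state. The forecast of 2.40 Å for C8-S9 came out 0.08 Å too long, which counts as a hit.

What does the motion at the saddle point look like? Of the stretching of the two forming and breaking bonds in the imaginary mode, C7-N4 makes up 60%, and of the stretching of the two forming and breaking bonds in the imaginary mode, C8-S9 makes up 40%.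

We ask next how far each bond has come, and by bond order is meant the Wiberg bond order in the IAO basis, by charge the IAO charge, at B3LYP-D3(BJ)/def2-SVP. The saddle point carries C7-N4 with a bond order of 0.28 at the transition state and C8-S9 with a bond order of 0.46. The two bonds of the carbon frame show C3-C8 with a bond order of 1.30 and C7-C3 with a bond order of 1.48. C7-N4 has covered 27% of the way to its product bond order, and C8-S9 has covered 44% of the way to its product bond order. The two forming and breaking bonds have made 36% of their change in bond order on average. The blind forecast that the transition state would be central does not hold: the saddle point is early.

Let us look at the charges, atom by atom. On sulfur the calculation has S9 with a charge of 0.86 e at the reactant end of the path and S9 with a charge of 0.65 e at the transition state. On nitrogen we find N4 with a charge of -0.67 e at the reactant end of the path and N4 with a charge of -0.58 e at the transition state. The carbon that receives the nitrogen has C7 with a charge of -0.23 e at the reactant end of the path and C7 with a charge of -0.18 e at the transition state. The carbon that leaves sulfur has C8 with a charge of -0.34 e at the reactant end of the path and C8 with a charge of -0.27 e at the transition state.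

We come to the energies. Unless the sentence names something else, read every energy as electronic energy at ωB97M-V/def2-TZVP on geometries from B3LYP-D3(BJ)/def2-SVP in the gas phase and every barrier as measured from the reactant at its lowest located minimum. The step as a whole comes with a reaction energy of -22.8 kcal/mol at ωB97M-V/def2-TZVP//B3LYP-D3(BJ)/def2-SVP in the gas phase, in electronic energy, between the reactant and the product, each at its lowest located minimum.

Now the surroundings of the molecule. Going from the gas phase to a conductor-like polarizable continuum model of toluene at B3LYP-D3(BJ)/def2-SVP, in electronic energy, moves the barrier, counted from the reactant at its lowest located minimum, by 0.4 kcal/mol: the two values count as about the same. Going from the gas phase to the SMD (solvation model based on density) continuum model of toluene at B3LYP-D3(BJ)/def2-SVP, in electronic energy, lowers the barrier, counted from the reactant at its lowest located minimum, by 1.3 kcal/mol. Going from the gas phase to a conductor-like polarizable continuum model of acetonitrile at B3LYP-D3(BJ)/def2-SVP, in electronic energy, moves the barrier, counted from the reactant at its lowest located minimum, by 1.0 kcal/mol: the two values count as about the same. Going from the gas phase to the SMD (solvation model based on density) continuum model of acetonitrile at B3LYP-D3(BJ)/def2-SVP, in electronic energy, lowers the barrier, counted from the reactant at its lowest located minimum, by 1.8 kcal/mol.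

How high, then, is the barrier?

The barrier in electronic energy above the reactant at its lowest located minimum in the gas phase, always with the saddle point and the minima on both sides as optimised at B3LYP-D3(BJ)/def2-SVP, comes to 12.8 kcal/mol at B3LYP-D3(BJ)/def2-SVP, 17.1 kcal/mol at M06-2X/6-31G(d), 20.0 kcal/mol at M06-2X/def2-TZVP, 14.6 kcal/mol at PBE0-D3(BJ)/def2-SVP and 20.9 kcal/mol at ωB97M-V/def2-TZVP. The blind forecast of 22.0 kcal/mol for the barrier in electronic energy above the reactant at its lowest located minimum at ωB97M-V/def2-TZVP//B3LYP-D3(BJ)/def2-SVP in the gas phase came out 1.1 kcal/mol too high, which counts as a hit.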